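What could the forecaster see, and what was hidden? It had the two drawn structures, `C[C-:9]=[N+:8]=[C:3](N)[C:2](C)=[CH2:5]` and `C[C:9]1=[N:8][C:3](N)=[C:2](C)[CH2:5]1`, the list of bonds that change, and the method; it had no energy, no distance and no bond order.

What do the drawings alone settle? C9 carries a formal negative charge and a methyl group, N8 a formal positive charge, C3 an amino group, C2 a methyl group, and C5 is an unsubstituted methylene end. The chain runs from C9 through N8, C3 and C2 to C5, so joining its two ends closes a ring of five atoms. C5-C9 forms. C5-C2 and C3-N8 drop to single bonds and C3-C2 rises to a double bond. No bond is broken outright.

How did the forecaster get from there to a barrier? The forecaster reasoned that one new bond with nothing broken should turn a charge-separated chain into a neutral ring and release much energy. It reasoned that closures of this kind should cost little to begin with. The forecaster thought the amino group on C3 would steady the starting material, and it reasoned that this should add something to the climb. From the energy release it expected an early transition state, with the new bond still long and the shuffling of the double bonds still to come.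

What has to be known next? The geometry at the saddle point comes before any energy. The calculation gives C5-C9 measuring 2.48 Å at the transition state, against C5-C9 measuring 1.51 Å at the product end of the path. How far has the bonding itself moved at that distance? For what follows, the charges are IAO charges and the bond orders are of Wiberg's kind, in the IAO basis, at B3LYP-D3(BJ)/def2-SVP. The calculation gives C5-C9 with a bond order of 0.28 at the transition state, and C5-C9 has made 22% of its change in bond order. Around the ring it finds C5-C2 with a bond order of 1.59, C3-C2 with a bond order of 1.22 and C3-N8 with a bond order of 1.38. Is there any halt along the way? By the calculation, the path has a single stage.

How high is the climb? On conventions, energies are given in electronic energy at M06-2X/def2-TZVP//B3LYP-D3(BJ)/def2-SVP in the gas phase, unless something else is named, and a barrier is counted from the minimum at the reactant end of the path. The calculation gives a barrier of 8.9 kcal/mol in electronic energy above the minimum at the reactant end of the path at M06-2X/def2-TZVP//B3LYP-D3(BJ)/def2-SVP in the gas phase. For the whole step it gives a reaction energy of -53.0 kcal/mol in electronic energy between the minima at the two ends of the path at M06-2X/def2-TZVP//B3LYP-D3(BJ)/def2-SVP in the gas phase.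

Now the guesses, one at a time. On the climb, the blind forecast of 12.0 kcal/mol for the barrier in electronic energy above the minimum at the reactant end of the path at M06-2X/def2-TZVP//B3LYP-D3(BJ)/def2-SVP in the gas phase came out 3.1 kcal/mol too high. On the distance between the two ends of the chain, the blind forecast of 2.15 Å for C5-C9 at the transition state came out 0.33 Å too short. On where the saddle point lies along the path, the blind forecast that the transition state would be early holds: this is an early transition state.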